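Which bonds have to be made and broken, by atom label, can be read from the reaction as drawn: `Clc1ccc([C:5]2=[CH:1][CH2:8]C[CH2:3]2)cc1>>Clc1ccc([C:5]2=[CH:3]C[CH:8]=[CH:1]2)cc1.[H][H]`. The step drawn here, read from left to right, is a loss of dihydrogen from a five-membered ring (a 1,4-elimination across the ring).

The bond to be made is H8-H3, between two hydrogens that start on different carbons. The bonds to be broken are H8-C8 and C3-H3. Three ring bonds change order in the same step: C8-C1 and C5-C3 rise to double bonds, and C1-C5 drops to a single bond.

The reactant `Clc1ccc([C:5]2=[CH:1][CH2:8]C[CH2:3]2)cc1` is a neutral cyclopentene with a para-chlorophenyl group on the ring, and no atom carries a formal charge. The ring has five carbons, and its one double bond joins C5 to C1. C5 bears the aryl group and no hydrogen, while C1 bears one hydrogen. C8, the ring neighbour of C1, is a methylene carbon, with H8 as one of its two hydrogens. C3, the ring neighbour of C5, is also a methylene carbon, with H3 as one of its two hydrogens. The fifth ring atom is an unlabelled methylene carbon standing between C8 and C3, and none of its bonds changes. Going the other way round the ring, C8 and C3 are linked through C1 and C5. The chlorine and the benzene ring stand outside the reacting atoms.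

The product `Clc1ccc([C:5]2=[CH:3]C[CH:8]=[CH:1]2)cc1` is a cyclopentadiene: the ring now holds two double bonds, C8 and C3 bear one hydrogen each, and the para-chlorophenyl group stays on C5. The other product is dihydrogen, `[H][H]`.

Electronic energies in the gas phase, barriers from the reactant at its lowest located minimum; both levels on geometries from B3LYP-D3(BJ)/def2-SVP. From B3LYP-D3(BJ)/def2-SVP to B3LYP-D3(BJ)/def2-TZVP this step's barrier goes from 61.2 kcal/mol to 61.3 kcal/mol: by +0.1 kcal/mol. Among the 159 steps of its class computed alike the median move is +0.9 kcal/mol; between +0.2 kcal/mol and +1.7 kcal/mol lie eight of ten: this step lies under the lower end of that span. For a next step of this class computed alike: add the class's median to the barrier at B3LYP-D3(BJ)/def2-SVP and allow for 0.8 kcal/mol: in eight of ten or more of these steps the sum lay that near the barrier at B3LYP-D3(BJ)/def2-TZVP. For this step too the sum came within the allowance: 62.1 kcal/mol, 0.8 kcal/mol from its barrier at B3LYP-D3(BJ)/def2-TZVP; the allowance is the longer of the span's two sides, so a step beyond the span's nearer end can still lie within the allowance; with nothing added the two barriers lie 0.1 kcal/mol apart; this step is itself among the 159 steps counted.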